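`C[C:4](C)=[CH:7]/[N:1]=[C:6](/C)N`

Bonds to track: C6-C4, C4-C7, C7-N1 and C6-N1, in `C[C:4](C)=[CH:7]/[N:1]=[C:6](/C)N>>C[C:4]1(C)[CH:7]=[N:1][C:6]1(C)N`.

A carbon-carbon bond forms, a carbon-nitrogen single bond becomes a double bond, a carbon-carbon double bond becomes a single bond and a carbon-nitrogen double bond becomes a single bond: this step and the other members of its class, steps that start from one molecule, taken from a public data set and computed anew, share this pattern of bonds. The sorting looks at the changing bonds and at which of them share an atom, at nothing beyond in the molecule; the members hold up to 10 non-hydrogen atoms.

The reactant is a single neutral open chain, and the four labelled atoms run along it in the order C4, C7, N1, C6. C4 is one end of this reacting stretch: it carries two methyl groups, has no hydrogen, and is double-bonded to C7. C7 carries one hydrogen and is joined to the nitrogen N1 by a single bond. N1 bears no hydrogen or other group and is double-bonded to C6. C6, the other end of the stretch, carries a methyl group and an amino group. The two ends C4 and C6 are not bonded in the reactant. C6-C4 forms, linking those two ends. C4-C7 drops to a single bond. C7-N1 rises to a double bond. C6-N1 drops to a single bond. New in the product is a four-membered ring closed by that carbon-carbon bond, made of three carbons and one nitrogen, and C4 and C6 now each bear four non-hydrogen neighbours.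

Electronic energies in the gas phase, barriers from the minimum at the reactant end of the path; both levels on geometries from B3LYP-D3(BJ)/def2-SVP. -1.4 kcal/mol: by so much this step's barrier moves from B3LYP/def2-SVP, 59.2 kcal/mol, to B3LYP-D3(BJ)/def2-SVP, 57.8 kcal/mol. Among the 289 steps of its class computed alike the median move is -0.3 kcal/mol; between -0.8 kcal/mol and +0.1 kcal/mol lie eight of ten: this step lies under the lower end of that span. A small median move, -0.3 kcal/mol: the allowance is what to mind; the barrier at B3LYP-D3(BJ)/def2-SVP of a next step computed alike is estimated by its barrier at B3LYP/def2-SVP with the class's median added, give or take 0.5 kcal/mol: eight of ten or more of the counted steps lay inside. With nothing added this step's barriers at B3LYP/def2-SVP and at B3LYP-D3(BJ)/def2-SVP lie 1.4 kcal/mol apart; the class's median added gives a sum of 58.9 kcal/mol, 1.1 kcal/mol away: outside the allowance. The 289 steps counted include this step.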